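A forecaster who works from paper alone has the two reactants, `C[C:7]1(C)O[C:6]1(O)[OH:5]` and `[CH2:8]=[CH2:1]`, the product `C[C:7](C)(O[C:6](O)=[O:5])[CH2:1][CH3:8]`, and the list of bonds that change. No geometry of the saddle point, no energy and no bond order is at hand. The drawn structures say this. C7 and C6 sit in a three-membered ring with an oxygen atom. C7 bears two methyl groups, and C6 bears two hydroxyl groups, one of which is O5 with H5. The second reactant has only C1 and C8, joined by a double bond. Between reactants and product, C7-C6 breaks and O5-H5 breaks, while C7-C1 forms and C8-H5 forms. C6-O5 rises to a double bond and C1-C8 drops to a single bond. The six reacting atoms C7, C6, O5, H5, C8 and C1 make up a ring of six at the transition state, and the product side is one molecule.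

On the height of the barrier the forecaster reasoned from both sides. It reasoned that an alkene without substituents would offer nothing to guide the hydrogen transfer. It reasoned that C1 would find a tight approach to a carbon atom with two methyl groups. The forecaster thought that cleaving a carbon-carbon bond inside a six-membered arrangement should demand much distortion. Against this, the forecaster argued that the methyl groups would support positive character on C7, and that the hydroxyl groups on C6 would support the developing carbonyl group. On the position of the transition state the forecaster reasoned from the energy balance. The opening of the small ring, a new carbon-oxygen double bond and two new single bonds in exchange for one alkene double bond should leave the product much more stable than the reactants. The forecaster concluded that the transition state should therefore look like the reactants. C7-C6 was expected to be stretched to a moderate degree only, and H5 was expected to remain mainly on O5.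

The geometry comes next. The calculation gives 1.29 Å for C8-H5 and 2.41 Å for C7-C1 and 1.32 Å for O5-H5 and 1.74 Å for C7-C6 at the transition state. For the bonding behind these lengths a convention is needed: charges are IAO charges and bond orders are Wiberg bond orders in the IAO basis, at B3LYP-D3(BJ)/def2-SVP on the data set's geometries. On the two breaking bonds, the bond order of O5-H5 at the transition state, 0.35, is smaller than that of C7-C6, 0.54. On the two forming bonds, the bond order of C8-H5 at the transition state, 0.50, is larger than that of C7-C1, 0.30. Each bond order can be set against its values in reactant and product: O5-H5 has made 59% of its change in bond order at the transition state, and C7-C6 has made 41% of its change in bond order. For the forming pair, C8-H5 has made 53% of its change in bond order, and C7-C1 has made 30% of its change in bond order. Across the four, on average the four forming and breaking bonds stand at 46% of their change in bond order. The calculation also gives a synchronicity of 0.85 at the transition state. The charges at the hydrogen transfer are -0.50 e on O5 at the transition state, 0.25 e on H5 and -0.42 e on C8.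

The energies need their convention as well: what follows is electronic energy at B3LYP-D3/TZVP in the gas phase wherever nothing else is named, with each barrier counted from the separate reactants, each as the data set optimised it on its own. Bond orders and charges are ours, at B3LYP-D3(BJ)/def2-SVP on the geometries of the RGD1 data set; the energies are that set's own, at B3LYP-D3/TZVP; the set assigned the saddle point to this reaction with a trained classifier, and it reports no path followed from it at a DFT level. The calculation gives a barrier in electronic energy at B3LYP-D3/TZVP in the gas phase (above the separate reactants, each as the data set optimised it on its own) that comes to 40.7 kcal/mol. The balance between the two sides is a reaction energy in electronic energy at B3LYP-D3/TZVP in the gas phase (between the molecules of the two sides, each as the data set optimised it on its own) that comes to -60.9 kcal/mol. For the back reaction the calculation gives a 101.5 kcal/mol reverse barrier in electronic energy at B3LYP-D3/TZVP in the gas phase (above the product as the data set optimised it on its own).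

The verdicts can now be set down item by item. On the barrier: the blind forecast of 38.0 kcal/mol for the barrier in electronic energy at B3LYP-D3/TZVP in the gas phase (above the separate reactants, each as the data set optimised it on its own) lies 2.7 kcal/mol under the calculated value. On the oxygen-hydrogen distance: the blind forecast of 1.15 Å for O5-H5 at the transition state is 0.17 Å shorter than the calculated value. On the ring bond: the forecast of 2.00 Å for C7-C6 is 0.26 Å longer than the calculated value. On the position of the saddle point: the blind forecast that the transition state would be early does not hold: the saddle point is central.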